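`N#C[C:9](=[CH2:1])[CH-:5][N+:8]#[C:7]C1CCCC1`

Look first at what sits around the reacting atoms: a cyclopentyl group on C7, a cyano group on C9 and a methylene end at C1. You have the whole reaction in front of you here: `N#C[C:9](=[CH2:1])[CH-:5][N+:8]#[C:7]C1CCCC1>>N#C[C:9]1=[CH:5][N:8]=[C:7](C2CCCC2)[CH2:1]1`. As drawn, from left to right, this step is a 1,5-electrocyclisation of a C-vinyl nitrile ylide. What does the reactant hold? Read its chain from the methylene end. C1 is double-bonded to C9, and C9 is joined to C5, which carries one hydrogen and the formal negative charge. C5 is joined to N8, which carries the formal positive charge, and N8 is triple-bonded to C7. Which bond is new? C7-C1 forms and links the two ends of that chain, so a five-membered ring closes. What becomes of the other bonds? C5-C9 rises to a double bond, C9-C1 drops to a single bond, and C7-N8, drawn triple in the reactant, is drawn double in the product. Both formal charges are gone, and C1 now stands in the ring as a methylene between C7 and C9. On geometries from B3LYP-D3(BJ)/def2-SVP throughout: electronic energies in the gas phase, with barriers from the reactant at its lowest located minimum. The barrier of this step: 12.9 kcal/mol at M06-2X/def2-TZVP; 10.0 kcal/mol at ωB97M-V/def2-TZVP; the move, -2.9 kcal/mol. In its class the 145 steps computed alike have a median move of -3.0 kcal/mol; eight of ten of those steps lie between -3.4 kcal/mol and -2.6 kcal/mol: this step lies inside that span. Take the barrier at M06-2X/def2-TZVP of a next step computed alike and add the median of its class; the barrier at ωB97M-V/def2-TZVP should lie within 0.4 kcal/mol of that: in eight of ten cases or more a counted step stayed within the allowance. With no median added, this step's two barriers, 12.9 kcal/mol and 10.0 kcal/mol, are 2.9 kcal/mol apart; counting the median in, the sum is 9.9 kcal/mol, the distance 0.1 kcal/mol: within the allowance. This step belongs to the 145 steps counted.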